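`C[c:9]1[n:8][cH:7][cH:2][n:10][n:1]1.C[C:11](C)=[CH2:3]>>C[C@:9]12[N:8]=[CH:7][C@H:2]([N:10]=[N:1]1)[CH2:3][C:11]2(C)C`

`C[c:9]1[n:8][cH:7][cH:2][n:10][n:1]1.CO[C:11](C)=[CH2:3]>>CO[C@@:11]1(C)[C@:9]2(C)[N:8]=[CH:7][C@@H:2]([N:10]=[N:1]2)[CH2:3]1`

One class holds both reactions shown: taken from left to right as drawn, either one is a Diels-Alder reaction of an azine with an alkene or allene.

In both reactions the left-hand side holds the same azine, a ring of six atoms with nitrogen at N1, N8 and N10, and an alkene whose methylene end C3 is doubly bonded to C11. The right-hand side of each holds one molecule in which the ring atoms C9 and C2 are linked by three bridges of two atoms each: N1-N10, N8-C7 and C11-C3. Two bonds are new on the right-hand side: C9-C11 forms and C2-C3 forms. C11-C3 drops to a single bond. In the ring of the azine, C9-N1, C9-N8, N10-C2 and C7-C2 drop to single bonds, and N1-N10 and N8-C7 rise to double bonds. No pair of atoms bonded on the left-hand side is parted on the right-hand side. The one group that is changed stands on C11: the methyl member has a methyl group there, the methoxy member a methoxy group, bonded to C11 through its oxygen. C11 is itself an atom whose bonds change, and the group stands directly on it on both sides of each reaction. On the right-hand side C11 is bonded to C9 and C3.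

In the solvent model no structure is relaxed again: reactants and products stand as optimised in the gas phase; the reaction energies compared are electronic ones, from the single level B3LYP-D3(BJ)/def2-SVP; one definition serves both members: right-hand side less left-hand side, taken between the separate, relaxed molecules of the two sides; which member has the lower, that is the more negative, reaction energy is said only for differences above 1.0 kcal/mol.

In the gas phase, -11.2 kcal/mol is computed as the reaction energy of the methyl member, -6.2 kcal/mol as that of the methoxy member; the two differ by 5.0 kcal/mol, with the methyl member the lower.

The methyl member has a reaction energy of -10.0 kcal/mol in a conductor-like polarizable continuum model of acetonitrile, the methoxy member one of -4.5 kcal/mol; the difference comes to 5.5 kcal/mol, and the lower value belongs to the methyl member.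

The methoxy member's reaction energy less the methyl member's equals the energy of an exchange on paper, in which the methoxy member's reaction runs forwards and the methyl member's backwards.

On going from the gas phase to the conductor-like model of acetonitrile the reaction energy of the methyl member shifts by +1.2 kcal/mol, the one of the methoxy member by +1.7 kcal/mol; the difference between the two changes by 0.5 kcal/mol, from +5.0 kcal/mol to +5.5 kcal/mol.

For this class the count runs over 319 pairs, which draw on 277 reactions: signs aside, the median is 1.5 kcal/mol for a reaction energy's shift and 0.7 kcal/mol for a difference's change, and 1.3 kcal/mol bounds the change in eight pairs out of ten; 233 pairs can be ranked in the gas phase, and in the conductor-like model of acetonitrile the ranking is unchanged in 207, reversed in none and lost, as too close, in 26; this pair was itself counted for the class.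

For a pair of the class that was not counted, take the difference as it stands in the gas phase and use that value in the conductor-like model of acetonitrile: eight pairs out of ten stay within 1.3 kcal/mol; of the 233 ranked pairs the ranking survives in 207; a difference changes by 0.7 kcal/mol in the median, a reaction energy on its own shifts by 1.5 kcal/mol: at least twice as much; the accuracy of the continuum model is not what these counts test.

This pair: a change of 0.5 kcal/mol in the difference, within the 1.3 kcal/mol that covers eight pairs in ten; the ranking is the same both times: the methyl member lies lower in the gas phase and in the conductor-like model of acetonitrile.

How often such an estimate holds was counted on some computed cases of the class; for further cases it may hold less often.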